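`c1c([C@@:7]2([C@H:1](CN(c3ccc(cc3)C)C)CCC/C2=C\c2ccccc2)[O:4][C:8](C)=[O:3])cccc1`

How high is the barrier for this step, and where does H1 sit at the transition state?

Begin with what the forecaster could see, and what not. It had the structures, the bonds that change, the level and the medium, and it had no number of the calculation. Here are those structures: `c1c([C@@:7]2([C@H:1](CN(c3ccc(cc3)C)C)CCC/C2=C\c2ccccc2)[O:4][C:8](C)=[O:3])cccc1>>[C:8]([OH:3])(=[O:4])C.c1(C)ccc(N(C)C[C:1]2CCC/C(=C\c3ccccc3)[C:7]=2c2ccccc2)cc1`. The drawing shows a loss of acetic acid from an acetate.

Read the left side first. C7 bears a phenyl ring and the acetate oxygen O4, and it is bonded to C1 and to the carbon of the exocyclic alkene. C1 bears H1 and a methylene group joined to the amine nitrogen. Across the arrow, O3-H1 forms, while O4-C7 and C1-H1 break. C8-O3 becomes a single bond, C8-O4 becomes a double bond, and C7-C1 becomes a double bond.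

The forecaster reasoned that O4-C7 would stretch well ahead of proton transfer. It expected a transition state like an ion pair of a carbocation and an acetate. The forecaster pictured C7 as a tertiary, benzylic and allylic centre, unusually good at carrying a cation. It reasoned that this stabilisation should bring the barrier well under that of a simple acetate. The forecaster argued that the gas phase would give no support to charge separation, and that this should limit how low the barrier could go. It reasoned that H1 would not be acidified and that the acetate would have to become quite basic to pull it from C1. At the saddle point it expected C1-H1 to be clearly stretched and O3-H1 to stay long, with H1 somewhat nearer C1 than O3. The forecaster concluded with one figure for the barrier and one length for each bond to H1.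

Now to the calculation. The neural network potential OrbMol v2 yielded the energies and geometries. The potential was built to copy ωB97M-V with def2-TZVPD. A small network taught on similar steps at the potential's target DFT level corrected the electronic energies. The scale is gas-phase electronic energy, from the starting minimum.

For this step the calculation arrives at a 31.9 kcal/mol barrier. The blind guess of 31.0 kcal/mol for the barrier lies 0.9 kcal/mol under the calculated value. Across the whole step it gives a reaction energy of -10.0 kcal/mol between the minima at either end, with the products still together as one complex. The path was followed from a single starting conformer.

Turn to the heavy atoms. The reactant has O4-C7 at 1.49 Å at the reactant end of the path, and the saddle point has O4-C7 measuring 2.65 Å at the saddle. GFN2-xTB provided the Wiberg bond orders. The saddle point shows an O4-C7 bond order of 0.05. Within the acetate unit the same structure has a C8-O3 bond order of 1.40 and a C8-O4 bond order of 1.55. In the ring it has a C7-C1 bond order of 1.20.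

Now H1 itself, on the carbon side. The reactant has C1-H1 measuring 1.09 Å in the path's first minimum. The saddle point has C1-H1 at 1.16 Å. The forecast of 1.27 Å for C1-H1 is 0.11 Å longer than the calculated value. That same structure carries a C1-H1 bond order of 0.69.

On the oxygen side, the acid among the products has O3-H1 at 0.98 Å at the end of the path. The saddle point shows an O3-H1 bond order of 0.14 in the transition state, with O3-H1 of length 1.69 Å in the transition state. The guess of 1.36 Å for O3-H1 is 0.33 Å shorter than the calculated value. The electronic energies include no zero-point energy, while a hydrogen moves in this step.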